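`Cc1cc(=O)n(C(=O)C(C)(C)Oc2cc[c:4]([Br:3])cc2)o1.[Cu:1]<-1([N:2]2CCCC2=O)<-[n]2ccccc2-c2[n]1cccc2`

Nitrogen atoms from ring ligands sit next to the copper atom Cu1 in this step: `Cc1cc(=O)n(C(=O)C(C)(C)Oc2cc[c:4]([Br:3])cc2)o1.[Cu:1]<-1([N:2]2CCCC2=O)<-[n]2ccccc2-c2[n]1cccc2>>[Cu:1]<-1(<-[n]2ccccc2-c2cccc[n]21)([Br:3])([c:4]1ccc(cc1)OC(C)(C(=O)n1oc(C)cc1=O)C)[N:2]1CCCC1=O`. In the starting complex Cu1 holds bipyridine and a deprotonated pyrrolidinone. In the bipyridine, a carbon-carbon bond joins the pyridine rings, and each ring nitrogen lends electrons to Cu1. The pyrrolidinone is attached through its ring nitrogen N2, the atom next to the carbonyl carbon. Both geometries and energies come from OrbMol v2 (a neural network potential). The other partner is an aryl bromide. Its benzene ring holds Br3 on C4, and the para carbon carries an ether oxygen. That oxygen leads to a carbon with methyl groups and a carbonyl group, and the carbonyl carbon is attached to the nitrogen of a methyl-substituted isoxazolone ring. The change drawn is an oxidative addition of an aryl halide to a neutral copper complex. The atoms that move are Cu1, C4 and Br3. As drawn, Cu1-C4 and Cu1-Br3 form while C4-Br3 breaks. The bipyridine and the pyrrolidinone stay on Cu1 from the first drawing to the last, and the ether and isoxazolone chain stays unchanged on the benzene ring. How do the partners lie at the start? At the start the two molecules make up a single complex. The aryl halide is not yet bound to Cu1 at the start, and its approach is part of the climb. This is one step of the cycle, from a complex taken as formed. Which spin state do the computed points carry? All three points were computed with paired spins, as a singlet. How far has C4-Br3 stretched at the saddle point, and how far has the metal reached both of these atoms? C4-Br3 passes from 1.90 Å before the step to 2.25 Å at the saddle and to 3.00 Å after the step. Cu1-C4 is 2.05 Å at the saddle point and 1.90 Å after the step. Cu1-Br3 is 2.38 Å at the saddle point and 2.33 Å after the step. Which angles at Cu1 change along the way? The angle C4-Cu1-Br3 is 61° at the transition state and 90° after the step. At the saddle point the angle N2-Cu1-C4 is 93°, after the step 81°. What happens to the bond from Cu1 to N2? Cu1-N2 is 1.97 Å in the transition state and 1.87 Å after the step. What does the passage through these shapes cost in energy? OrbMol v2 aims to copy ωB97M-V/def2-TZVPD; a small network trained at that level on like steps corrected its electronic energies. The electronic energies hold no zero-point energy. Barriers are counted from the starting minimum, as gas-phase electronic energy, where nothing else is named. The path crosses a saddle point 30.2 kcal/mol above the start in electronic energy. A single arrangement and conformer of the partners was followed, and a lower one is not ruled out. The step ends 19.3 kcal/mol above its start in electronic energy. The same step carries a free energy barrier of 29.0 kcal/mol at 298 K and one atmosphere (low modes treated after Grimme). The thermal terms were taken from the potential without the correction. In free energy at 298 K, end minus start is 17.7 kcal/mol. One nitrogen of the chelating ligand is held only loosely by copper once this step has ended.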